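`C=CC[N+:4](=[CH2:5])[O-:6].CO/[CH:2]=[CH:8]/C#N`

Start from the drawings. One dipole carries an allyl group on N4, `C=CC[N+:4](=[CH2:5])[O-:6]`, and the other carries a cyclopropyl group on N4, `C=[N+]([O-])C1CC1`. Both meet the same alkene, `CO/[CH:2]=[CH:8]/C#N`, with a methoxy group on C2 and a cyano group on C8. Nothing else differs between the two reactions. The allyl member as drawn is `C=CC[N+:4](=[CH2:5])[O-:6].CO/[CH:2]=[CH:8]/C#N>>C=CC[N:4]1[CH2:5][C@H:8](C#N)[C@@H:2](OC)[O:6]1`, and the cyclopropyl member is `C1CC1[N+:4](=[CH2:5])[O-:6].CO/[CH:2]=[CH:8]/C#N>>CO[C@@H:2]1[O:6][N:4](C2CC2)[CH2:5][C@H:8]1C#N`.

Reading the atoms across: C5-C8 forms and O6-C2 forms, closing a five-membered ring of N4, C5, C8, C2 and O6. C5-N4 drops to a single bond, and C8-C2 drops to a single bond. The changed group stands on N4, which gains no new bond itself. N4 sits next to C5 and O6, the two dipole atoms that do gain one. The double bond of the allyl group stays as it is in the drawn product.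

Open questions for later me: what does swapping the group on N4 do to the barrier? What happens to each new bond at the transition state, given that both of them start from a neighbour of N4? Where does each step end?

For the energies, the level is ωB97M-V/def2-TZVP//B3LYP-D3(BJ)/def2-SVP in the gas phase, the energies are given in electronic energy and a barrier is counted from the separated molecules, unless something else is named. Each member's transition state is the exo one; the endo paths are not compared here. On the barrier itself, going from the cyclopropyl member to the allyl member lowers the barrier in electronic energy above the separated molecules at ωB97M-V/def2-TZVP//B3LYP-D3(BJ)/def2-SVP in the gas phase by 3.0 kcal/mol, from 11.2 kcal/mol to 8.2 kcal/mol.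

Now the transition states, one new bond at a time. How long is C5-C8 in each member? C5-C8 at the transition state of the cyclopropyl member, 2.17 Å, is shorter than that bond at the transition state of the allyl member, 2.21 Å. Next, the pair of distances for each saddle point, O6-C2 included. One optimised structure has 2.17 Å for C5-C8 and 2.01 Å for O6-C2 at the transition state of the cyclopropyl member, and the other has 2.21 Å for C5-C8 and 2.01 Å for O6-C2 at the transition state of the allyl member.

How far has each bond come? By bond order is meant the Wiberg bond order in the IAO basis, at B3LYP-D3(BJ)/def2-SVP. Member by member, at the transition state of the cyclopropyl member, O6-C2 and C5-C8 are about equally far along, and O6-C2 and C5-C8 are about equally far along at the transition state of the allyl member. Side by side, the two members are about the same in the O6-C2 distance, the share of its change in bond order that C5-C8 has made and the share of its change in bond order that O6-C2 has made, all at the transition state.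

Where does each step end? For the two ring products, the reaction energy in electronic energy between the separate, relaxed molecules of the two sides at ωB97M-V/def2-TZVP//B3LYP-D3(BJ)/def2-SVP in the gas phase for the cyclopropyl member, -35.8 kcal/mol, and that for the allyl member, -36.0 kcal/mol, are about the same.

One last pair of barriers goes beside the first pair in these notes. The barrier in electronic energy above the separated molecules at B3LYP-D3(BJ)/def2-SVP in the gas phase for the allyl member, 3.9 kcal/mol, is lower than that for the cyclopropyl member, 6.6 kcal/mol.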